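`Cn1cnc(C[C@H]2CC[C:2](=[O:4])[C@@H]2[C@H](O)c2ccccc2)c1.[FeH2:7]<-1<-2(<-[C-]#[O+])<-[P](C)(C)CC[NH:6]1CC[P:1]2(C)C>>Cn1cnc(C[C@H]2CC[C@H:2]([O-:4])[C@@H]2[C@H](O)c2ccccc2)c1.[FeH+:7]<-1<-2(<-[P](C)(C)CC[NH:6]1CC[P:1]2(C)C)<-[C-]#[O+]`

I start at the methyl group on the imidazole ring. I follow that ring to its methylene link, which leads into a five-membered carbon ring. I walk around this ring to C2, which carries O4 as a ketone. The ring carbon beside C2 holds a carbon with a hydroxy group and a phenyl group. That ends the first molecule. Now I cross to the second one and begin at its outer edge. A two-carbon chain runs from N6 to P1, and a second one runs from N6 to the other phosphorus. Each chain closes a five-membered ring through Fe7. N6 carries H6. Then I reach the metal, where Fe7 carries H7a and H7b. At the start Fe7 holds carbon monoxide and an amine pincer with two dimethylphosphino arms. In the drawing an arrow marks a bond for which the ligand gives both electrons. At the start the two drawn molecules lie together as a single complex.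

The origin of both geometries and energies is OrbMol v2, which is a neural network potential. As the drawing has it, C2-H7a forms, and Fe7-H7a breaks. The step is the shift of a hydride from a pincer complex of iron to a carbonyl group, as far as the ion pair. All three points were computed with paired spins, as a singlet.

The drawing leaves me with questions. How far has H7a travelled at the saddle point? Does O4 meet H6 there? Does H6 stay on N6? Where does H7a finish? What does the step cost?

I take the transition state first. C2-H7a is 1.61 Å in the transition state, and Fe7-H7a is 1.63 Å at the transition state. O4···H6 comes to 1.95 Å at the saddle point, and N6-H6 is 1.03 Å in the transition state. At the saddle point O4-C2 measures 1.25 Å. I check the rest of the metal's grip. Fe7-H7b is 1.55 Å at the saddle point. At the saddle point Fe7-P1 stands at 2.21 Å, and Fe7-N6 is 2.07 Å at the transition state.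

I turn to the two ends. Bond lengths at the start and the end are left out, as too few were checked. At the end H7a still bridges to Fe7, although the drawing gives no bond. At the end H6 is still on N6 and holds O4, and the two ions lie together as a pair.

The energies remain. OrbMol v2 approximates ωB97M-V/def2-TZVPD, and a small network trained at that level on similar steps corrected its electronic energies. Zero-point energy is left out of the electronic energies, and a hydrogen moves in this step. Values are gas-phase electronic energy, measured from the starting form. I read off an activation barrier of 7.6 kcal/mol. The barrier starts from one arrangement and conformer of the partners, and a lower one may exist. The end lies 4.8 kcal/mol above the start. One barrier of the step, forward or back, lies near the error of the method.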